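The 4-nitrophenyl member: `O=c1o[cH:9][c:8](C(F)(F)F)[cH:7][cH:5]1.O=[N+]([O-])c1ccc([C:3]#[CH:2])cc1>>O=C1O[C@H:9]2[C:8](C(F)(F)F)=[CH:7][C@@H:5]1[C:3](c1ccc([N+](=O)[O-])cc1)=[CH:2]2` The oxazol-2-yl member: `O=c1o[cH:9][c:8](C(F)(F)F)[cH:7][cH:5]1.c1coc([C:3]#[CH:2])n1>>O=C1O[C@H:9]2[C:8](C(F)(F)F)=[CH:7][C@@H:5]1[C:3](c1ncco1)=[CH:2]2`

The two reactions drawn here belong to one class: read from left to right, each is a Diels-Alder reaction of a 2-pyrone with an alkyne.

One thing differs between the two drawings: the group on C3, which is 4-nitrophenyl in the 4-nitrophenyl member and oxazol-2-yl in the oxazol-2-yl member. The 4-nitrophenyl group is a benzene ring with a nitro group opposite the point of attachment. The oxazol-2-yl group is a five-membered ring of three carbons, one oxygen and one nitrogen, attached through the carbon between the oxygen and the nitrogen. Either way, the group sits directly on C3, an atom that gains a bond. The rest of the alkyne is the triple bond C3-C2 and the hydrogen on C2.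

The pyrone partner is identical in both: a six-membered ring with one ring oxygen and a carbonyl carbon next to it. Going round from the ring oxygen, I meet C9, then C8, which carries a trifluoromethyl group, then C7, then C5, and then the carbonyl carbon again.

Two bonds form, C5-C3 and C9-C2, and no bond breaks. C5-C7 drops to a single bond, C8-C9 drops to a single bond, C7-C8 rises to a double bond, and C3-C2 goes from triple to double.

Each product is a bicyclic lactone with bridgeheads C5 and C9, linked by three two-atom bridges: the carbonyl carbon with the ring oxygen, C7 with C8, and C3 with C2.

The kind of energy and the medium stay the same throughout: electronic energy, in the gas phase; no lower barrier is named where the two lie within 1.0 kcal/mol; the two barriers have the same kind of zero: the separated molecules; both levels use one set of geometries, optimised at B3LYP-D3(BJ)/def2-SVP.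

At M06-2X/def2-TZVP one finds a barrier of 23.3 kcal/mol for the 4-nitrophenyl member and of 21.4 kcal/mol for the oxazol-2-yl member, a gap of 1.9 kcal/mol with the oxazol-2-yl member as the lower.

For the 4-nitrophenyl member the barrier at ωB97M-V/def2-TZVP is 22.8 kcal/mol, for the oxazol-2-yl member it is 20.8 kcal/mol: the oxazol-2-yl member has the lower barrier, by 2.0 kcal/mol.

From M06-2X/def2-TZVP to ωB97M-V/def2-TZVP the 4-nitrophenyl member's barrier moves by -0.5 kcal/mol and the oxazol-2-yl member's by -0.6 kcal/mol: the gap (the oxazol-2-yl member's barrier less the 4-nitrophenyl member's) goes from -1.9 kcal/mol to -2.0 kcal/mol and so moves by 0.1 kcal/mol.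

Across 533 counted pairs of 315 reactions in this class, the same change of level moves a barrier by 0.5 kcal/mol in the median and a pair's gap by 0.3 kcal/mol, sizes without sign; eight of ten gaps move by 0.6 kcal/mol or less; 319 of the pairs have a gap that is called at M06-2X/def2-TZVP: at ωB97M-V/def2-TZVP the order is kept in 273 of these, turned round in none and too close to call in 46; the count takes in this pair too.

Where a further pair of the class comes in, the estimate of the gap at ωB97M-V/def2-TZVP is the gap at M06-2X/def2-TZVP, to within 0.6 kcal/mol in eight cases of ten; the barriers themselves move somewhat further: 0.5 kcal/mol in the median against 0.3 kcal/mol, less than twice as far; these numbers are on the change of level alone, not on how true either level is.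

This pair's own move of the gap, 0.1 kcal/mol, lies within the 0.6 kcal/mol that covers eight cases of ten; and the order stands: the lower barrier is the oxazol-2-yl member's at M06-2X/def2-TZVP and at ωB97M-V/def2-TZVP.

How often such an estimate holds was counted on some computed cases of the class; for further cases it may hold less often.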